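Notes to self on the ring closure of `C[C:7]#[N+:3][O-:1]` with `[CH2:6]=[C:2](Cl)C=O`.

The ring in which everything happens has five atoms: O1, N3, C7, C6 and C2. Three of them, O1, N3 and C7, come from the first molecule, written with labels as `C[C:7]#[N+:3][O-:1]`. There C7 carries a methyl group and is drawn with a triple bond to N3; N3 has the formal positive charge and O1 the formal negative one. The other two ring atoms, C2 and C6, are the double bond of `O=C[C:2](Cl)=[CH2:6]`. C6 is the methylene end. C2 carries both the chlorine and the aldehyde group.

The product is `C[C:7]1=[N:3][O:1][C@@:2](Cl)(C=O)[CH2:6]1`, and comparing the drawings gives the bookkeeping. Two bonds form: C7-C6 is a new bond between carbons, and O1-C2 is a new bond from oxygen to the carbon with the chlorine. C7-N3 drops to a double bond. C6-C2 drops to a single bond. In the product C2 is a stereocentre with four different neighbours: O1, C6, chlorine and the aldehyde carbon. In the transition state the aldehyde carbonyl group is s-cis to the C6-C2 double bond, with the reacting atoms in a ring of five atoms.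

Questions to carry along the path. How long are the two new bonds near the start of the stretch, and what does the energy look like there? Where does the transition state lie? How high is it? Do the two new bonds change together or one after the other? What is left to do at the product end?

Conventions, so I do not mix things up later: the level is B3LYP-D3(BJ)/def2-SVP in the gas phase and the energies are given in electronic energy, unless something else is named; a barrier is counted from the complex of the two partners. Also, the bond orders are of Wiberg's kind, in the IAO basis.

Start at the reactant end and look at the two gaps across which the ring has to close: at 4% of the stretch of the path in which the bonds change the electronic energy at B3LYP-D3(BJ)/def2-SVP in the gas phase is 7.2 kcal/mol above the complex of the two partners, with C7-C6 at 2.47 Å (bond order 0.09), O1-C2 at 2.66 Å (0.04).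

Next thing to locate is the top of the profile. In the calculation, the transition state comes at 26% of the stretch of the path in which the bonds change. The height at the geometry's own level is a barrier of 11.9 kcal/mol in electronic energy above the complex of the two partners at B3LYP-D3(BJ)/def2-SVP in the gas phase. The single-point check on the same geometry yields a barrier of 16.0 kcal/mol in electronic energy above the complex of the two partners at ωB97M-V/def2-TZVP//B3LYP-D3(BJ)/def2-SVP in the gas phase.

Now the sequence question for the two new bonds. Along the path C7-C6 changes before O1-C2.

Finally go to the product end and check both ring-closing distances again, along with the energy: at 98% of the stretch of the path in which the bonds change the electronic energy at B3LYP-D3(BJ)/def2-SVP in the gas phase is 30.9 kcal/mol below the complex of the two partners, with C7-C6 at 1.51 Å (bond order 0.99), O1-C2 at 1.53 Å (0.88).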